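`C[C:3](=O)[N:5](C)/[C:1](C)=[N:6]/c1cccc([N+](=O)[O-])c1`

The opening glance goes to the acetyl carbon C3 in `C[C:3](=O)[N:5](C)/[C:1](C)=[N:6]/c1cccc([N+](=O)[O-])c1>>C[C:3](=O)[N:6](c1cccc([N+](=O)[O-])c1)/[C:1](C)=[N:5]/C`. As drawn, from left to right, this step is a 1,3-shift of an acyl group between the two nitrogens of an amidine. On the left C3 is bonded to N5, the nitrogen that carries the methyl group, while N6, the nitrogen that carries the nitrophenyl ring, is double-bonded to C1. On the right C3 is bonded to N6. Between the two nitrogens stands C1, which carries a methyl group of its own. Reading the two sides, C3-N5 breaks and C3-N6 forms. N5-C1 rises to a double bond, and C1-N6 drops to a single bond.

The forecaster reasoned that nothing external would take part. It pictured C3 reaching across C1 from N5 to N6 in one move. It expected C3 to turn roughly tetrahedral as N6 adds and N5 departs. It thought that such a tight bridge would cost energy. The forecaster reasoned that the lone pair on N6 would be drawn into the imine linkage and the nitrophenyl ring, but it was mistaken about the imine linkage, whose π bond is orthogonal to that lone pair. On the forecaster's reasoning, N6 should be a modest nucleophile. The forecaster argued that N5 would donate well into the carbonyl, so that the bond being broken should be a strong one. The forecaster concluded that all these factors would push the barrier up. The product was expected to lie above the reactant in free energy. In the forecaster's view the transition state should then not be early. The forecaster pictured a nearly symmetric arrangement with two partial bonds of similar length. It reasoned that the forming bond should be slightly shorter than the breaking one. The forecaster concluded that the transition state would be central.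

Now for the computed path, where the level is ωB97M-V/def2-TZVP//B3LYP-D3(BJ)/def2-SVP in the gas phase and the energies are given in free energy (harmonic, 1 atm), unless something else is named; a barrier is counted from the reactant at its lowest located minimum. The saddle point between the two structures has a single imaginary frequency of 247i cm-1. For the climb to it, the calculation gives a 30.5 kcal/mol barrier in free energy (harmonic, 1 atm) above the reactant at its lowest located minimum at ωB97M-V/def2-TZVP//B3LYP-D3(BJ)/def2-SVP in the gas phase. The blind forecast of 31.0 kcal/mol for the barrier in free energy (harmonic, 1 atm) above the reactant at its lowest located minimum at ωB97M-V/def2-TZVP//B3LYP-D3(BJ)/def2-SVP in the gas phase lies 0.5 kcal/mol over the calculated value and counts as a hit. Comparing the two sides of the step, the computed result is a reaction energy in free energy (harmonic, 1 atm) between the separate, relaxed molecules of the two sides at ωB97M-V/def2-TZVP//B3LYP-D3(BJ)/def2-SVP in the gas phase that comes to 4.8 kcal/mol.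

Next comes the geometry, starting with the bond that has to break, which stands at a C3-N5 distance of 1.42 Å at the reactant end of the path. The optimised saddle point has a C3-N5 distance of 1.75 Å at the transition state, and the forecast of 1.98 Å for C3-N5 is 0.23 Å longer than the calculated value. The forming bond appears there with a C3-N6 distance of 1.70 Å, and the forecast of 1.92 Å for C3-N6 is 0.22 Å longer than the calculated value. This same bond ends the path with a C3-N6 distance of 1.40 Å at the product end of the path. C3-N5 at the transition state, 1.75 Å, is longer than C3-N6, 1.70 Å.

What do the electrons do on the way across? The charges are IAO charges and the bond orders are of Wiberg's kind, in the IAO basis, at B3LYP-D3(BJ)/def2-SVP. The acetyl carbon goes from a charge of 0.43 e on C3 at the reactant end of the path to a charge of 0.45 e on C3 at the transition state. The departing nitrogen goes from a charge of -0.17 e on N5 at the reactant end of the path to a charge of -0.22 e on N5 at the transition state. The arriving nitrogen goes from a charge of -0.32 e on N6 at the reactant end of the path to a charge of -0.22 e on N6 at the transition state.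

The bonds at the acetyl carbon come out with a C3-N6 bond order of 0.60 and a C3-N5 bond order of 0.54. Around the amidine carbon the structure has an N5-C1 bond order of 1.50 and a C1-N6 bond order of 1.31. In the motion across the saddle point, C3-N6 makes up 38% of the stretching of the two forming and breaking bonds in the imaginary mode, and C3-N5 makes up 62% of the stretching of the two forming and breaking bonds in the imaginary mode.

How far has the transfer come at the top? C3-N6 has covered 52% of the way to its product bond order at the transition state, and C3-N5 has covered 51% of the way to its product bond order. On average the two forming and breaking bonds stand at 52% of their change in bond order. The calculation also reports a synchronicity of 0.98 at the transition state. C3-N6 and C3-N5 are about equally far along at the transition state. The blind forecast that the transition state would be central holds: the transition state is central.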